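`O=[CH:2][C:1]1([CH:7]=[O:3])CC1`

Two bonds define this step: O3-C2 forms and C1-C2 breaks. The reactant `O=[CH:2][C:1]1([CH:7]=[O:3])CC1` carries two formyl groups on C1, a carbon of a three-membered ring. One formyl carbon, C2, leaves C1 and is taken up by O3, the oxygen of the other formyl group. In the product `O=[CH:2][O:3][CH:7]=[C:1]1CC1` C2 is therefore the carbon of a formate ester. As the structures are drawn, C7-C1 rises to a double bond, and O3-C7 drops to a single bond. The three-membered carbon ring is present on both sides of the reaction arrow. At the saddle point the reacting atoms C1, C2, O3 and C7 form a ring of four atoms. The saddle point and the minima on both sides of it were optimised at B3LYP-D3(BJ)/def2-SVP, and every other level enters as a single point on those geometries. How high is the barrier for moving a formyl group from carbon to oxygen in this way? What is the energy of the product relative to the reactant? How does each number respond when the level is changed? As a convention, energies are given in electronic energy at B3LYP-D3(BJ)/def2-SVP in the gas phase, unless something else is named, and a barrier is counted from the minimum at the reactant end of the path. For the climb to the saddle point the calculation gives a 57.3 kcal/mol barrier in electronic energy above the minimum at the reactant end of the path at B3LYP-D3(BJ)/def2-SVP in the gas phase. For the step as a whole it gives a reaction energy of 18.1 kcal/mol in electronic energy between the minima at the two ends of the path at B3LYP-D3(BJ)/def2-SVP in the gas phase. The same functional with the dispersion term left out is taken next, and here the calculation gives a 56.7 kcal/mol barrier in electronic energy above the minimum at the reactant end of the path at B3LYP/def2-SVP//B3LYP-D3(BJ)/def2-SVP in the gas phase. According to the calculation, going from B3LYP-D3(BJ)/def2-SVP to B3LYP/def2-SVP//B3LYP-D3(BJ)/def2-SVP, in electronic energy in the gas phase, moves the barrier, counted from the minimum at the reactant end of the path, by 0.6 kcal/mol, which counts as about the same. Between the two ends of the path the calculation finds a reaction energy of 16.8 kcal/mol in electronic energy between the minima at the two ends of the path at B3LYP/def2-SVP//B3LYP-D3(BJ)/def2-SVP in the gas phase. The remaining level changes both the functional and the basis set, and for the climb the calculation gives a 59.5 kcal/mol barrier in electronic energy above the minimum at the reactant end of the path at ωB97M-V/def2-TZVP//B3LYP-D3(BJ)/def2-SVP in the gas phase. According to the calculation, going from B3LYP-D3(BJ)/def2-SVP to ωB97M-V/def2-TZVP//B3LYP-D3(BJ)/def2-SVP, in electronic energy in the gas phase, raises the barrier, counted from the minimum at the reactant end of the path, by 2.2 kcal/mol. For the step as a whole the calculation gives a reaction energy of 18.7 kcal/mol in electronic energy between the minima at the two ends of the path at ωB97M-V/def2-TZVP//B3LYP-D3(BJ)/def2-SVP in the gas phase.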